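Which end of `[CH:5]#[N+:9][NH-:6]` bonds to which carbon of `Clc1ccccc1C[C:7]#[CH:1]`, and how high is the barrier each way?

Good question, and we can start on it with nothing but the drawings. The small molecule is a chain of three atoms. C5 at one end carries a hydrogen and is triple-bonded to N9, which bears the formal positive charge. N6 at the other end carries a hydrogen and the formal negative charge. In the alkyne, C1 is the terminal carbon with its hydrogen. C7, at the other end of the triple bond, carries the substituent: a methylene group joined to a benzene ring, with a chlorine on the ring carbon next to that link.

Now count the options. Each end of the chain has to bond to one alkyne carbon, and there are two ways to pair them. The substituted carbon at nitrogen path is `[CH:5]#[N+:9][NH-:6].Clc1ccccc1C[C:7]#[CH:1]>>Clc1ccccc1C[c:7]1[nH:6][n:9][cH:5][cH:1]1`: C5-C1 forms and N6-C7 forms, and the ring closes to `Clc1ccccc1Cc1ccn[nH]1`. The substituted carbon at carbon path is `[CH:5]#[N+:9][NH-:6].Clc1ccccc1C[C:7]#[CH:1]>>Clc1ccccc1C[c:7]1[cH:5][n:9][nH:6][cH:1]1`: C5-C7 forms and N6-C1 forms, and the ring closes to `Clc1ccccc1C[c:7]1[cH:5][n:9][nH:6][cH:1]1`. Both rings hold five atoms. In one ring C7 is bonded to N6, and in the other it is bonded to C5.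

What would a forecaster make of these drawings? The forecaster reasoned that the arm on C7 would be at best a weak donor. It reasoned, probably mistakenly, that this donor would push the larger coefficient of the unoccupied orbital toward C1 (a donor usually pushes it toward the substituted carbon, C7), and, on that premise, that the best carbon-to-carbon overlap would be C5 with C1. The forecaster thought that the arm would sit more comfortably next to the nitrogen end, and it reasoned that this end would bond at a longer distance. The forecaster expected that the substituted carbon at nitrogen path would have the lower barrier.

Unless something else is named, barriers are counted from the separated molecules and given in electronic energy, in the gas phase, at ωB97M-V/def2-TZVP//B3LYP-D3(BJ)/def2-SVP. The blind forecast that the substituted carbon at nitrogen path would have the lower barrier does not hold: the barrier in electronic energy above the separated molecules at ωB97M-V/def2-TZVP//B3LYP-D3(BJ)/def2-SVP in the gas phase on the substituted carbon at nitrogen path, 9.9 kcal/mol, and that on the substituted carbon at carbon path, 9.0 kcal/mol, are about the same.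

Put as a single gap, the barrier in electronic energy above the separated molecules at ωB97M-V/def2-TZVP//B3LYP-D3(BJ)/def2-SVP in the gas phase of the substituted carbon at carbon path and that of the substituted carbon at nitrogen path lie 0.9 kcal/mol apart, which counts as about the same. The substituted carbon at carbon path and the substituted carbon at nitrogen path lie too close to name a winner.

Next, let us go inside the two transition states, where the reacting atoms form a ring of five atoms on each path. By bond order is meant the Wiberg bond order in the IAO basis, by charge the IAO charge, at B3LYP-D3(BJ)/def2-SVP. With those terms in hand, the two paths are about the same in the mean share of their change in bond order that the two forming bonds have made and the charge on C5, all at the transition state. As for the position along the path, the transition state is early in both paths.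

Turning to the balance between the two forming bonds, the synchronicity at the transition state of the substituted carbon at nitrogen path, 0.87, is smaller than that at the transition state of the substituted carbon at carbon path, 0.98. C5-C7 and N6-C1 are about equally far along at the transition state of the substituted carbon at carbon path.

You can also compare the atoms one by one. At the nitrogen end you find a charge of -0.37 e on N6 at the transition state of the substituted carbon at nitrogen path beside a charge of -0.35 e on N6 at the transition state of the substituted carbon at carbon path. On the alkyne carbons you find a charge of -0.25 e on C1 at the transition state of the substituted carbon at nitrogen path with a charge of -0.01 e on C7. The other path brings a charge of -0.22 e on C1 at the transition state of the substituted carbon at carbon path with a charge of -0.05 e on C7.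

Now step past the saddle points to the two rings you drew at the start: the reaction energy in electronic energy between the separate, relaxed molecules of the two sides at ωB97M-V/def2-TZVP//B3LYP-D3(BJ)/def2-SVP in the gas phase on the substituted carbon at carbon path, -109.6 kcal/mol, is higher than that on the substituted carbon at nitrogen path, -112.0 kcal/mol.

For the barriers once more, the barrier in electronic energy above the separated molecules at B3LYP-D3(BJ)/def2-SVP in the gas phase on the substituted carbon at nitrogen path, 6.9 kcal/mol, and that on the substituted carbon at carbon path, 6.0 kcal/mol, are about the same.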